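Six reacting atoms form the ring in which the bonds change, and the reaction as drawn is `C[C:3](=[CH2:9])[C:8](F)=[CH2:5].C1COC([CH:2]=[O:1])O1>>C[C:3]1=[C:8](F)[CH2:5][C@H:2](C2OCCO2)[O:1][CH2:9]1`. Four of them, C9, C3, C8 and C5, belong to the diene `[CH2:9]=[C:3](C)[C:8](=[CH2:5])F`, where C3 carries a methyl group and C8 carries the fluorine. The other two, C2 and O1, are the carbonyl carbon and oxygen of the aldehyde `[O:1]=[CH:2]C1OCCO1`, where C2 carries a five-membered ring with two oxygens.

Two bonds form: C5-C2 and C9-O1. C3-C9 and C5-C8 each drop to a single bond, C2-O1 drops to a single bond, and C8-C3 rises to a double bond. The new ring in `C[C:3]1=[C:8](F)[CH2:5][C@H:2](C2OCCO2)[O:1][CH2:9]1` has O1 between C2 and C9. The step drawn here, read from left to right, is a hetero-Diels-Alder reaction of a diene with a heterodienophile. The transition state in the calculation is exo.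

How high is the climb to that saddle point, and what happens to the number when the way of counting it changes?

The setting, unless another is named: electronic energy, ωB97M-V/def2-TZVP//B3LYP-D3(BJ)/def2-SVP, the gas phase, with a barrier measured from the separated molecules. The calculation puts the step at a barrier of 18.9 kcal/mol at ωB97M-V/def2-TZVP//B3LYP-D3(BJ)/def2-SVP in the gas phase, in electronic energy, above the separated molecules.

Now the kind of energy. With zero-point energy, the climb comes out as a barrier of 20.8 kcal/mol at ωB97M-V/def2-TZVP//B3LYP-D3(BJ)/def2-SVP in the gas phase, in electronic energy with zero-point energy, above the separated molecules. Enthalpy gives a barrier of 20.1 kcal/mol at ωB97M-V/def2-TZVP//B3LYP-D3(BJ)/def2-SVP in the gas phase, in enthalpy, above the separated molecules.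

The free energy of activation is the difference in free energy between the saddle point and the starting molecules, the quantity that enters a rate constant. The harmonic treatment gives a barrier of 34.1 kcal/mol at ωB97M-V/def2-TZVP//B3LYP-D3(BJ)/def2-SVP in the gas phase, in free energy (harmonic, 1 atm), above the separated molecules. With the low modes handled after Grimme, the figure is a barrier of 34.6 kcal/mol at ωB97M-V/def2-TZVP//B3LYP-D3(BJ)/def2-SVP in the gas phase, in free energy (low modes after Grimme, 1 atm), above the separated molecules. A change of standard state brings a barrier of 32.2 kcal/mol at ωB97M-V/def2-TZVP//B3LYP-D3(BJ)/def2-SVP in the gas phase, in free energy (harmonic, 1 M), above the separated molecules. The same change with the Grimme treatment brings a barrier of 32.7 kcal/mol at ωB97M-V/def2-TZVP//B3LYP-D3(BJ)/def2-SVP in the gas phase, in free energy (low modes after Grimme, 1 M), above the separated molecules.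

What do other levels give on the same geometries? The barrier in electronic energy above the separated molecules in the gas phase, always with the saddle point and the minima on both sides as optimised at B3LYP-D3(BJ)/def2-SVP, comes to 12.3 kcal/mol at B3LYP-D3(BJ)/def2-SVP, 17.8 kcal/mol at M06-2X/6-311+G(d,p), 14.9 kcal/mol at M06-2X/6-31G(d), 19.4 kcal/mol at M06-2X/def2-TZVP and 18.9 kcal/mol at ωB97M-V/def2-TZVP. Each can also be held against the level that made the geometries. Set against B3LYP-D3(BJ)/def2-SVP, M06-2X/6-31G(d)//B3LYP-D3(BJ)/def2-SVP raises the barrier, counted from the separated molecules, by 2.6 kcal/mol; both barriers are in electronic energy in the gas phase. Next, set against B3LYP-D3(BJ)/def2-SVP, M06-2X/6-311+G(d,p)//B3LYP-D3(BJ)/def2-SVP raises the barrier, counted from the separated molecules, by 5.5 kcal/mol; both barriers are in electronic energy in the gas phase. Then, set against B3LYP-D3(BJ)/def2-SVP, M06-2X/def2-TZVP//B3LYP-D3(BJ)/def2-SVP raises the barrier, counted from the separated molecules, by 7.1 kcal/mol; both barriers are in electronic energy in the gas phase.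

Last comes the medium, with two continuum treatments for each of two solvents. The barrier, counted from the separated molecules, rises by 1.1 kcal/mol on the way from the gas phase into a conductor-like polarizable continuum model of toluene, at B3LYP-D3(BJ)/def2-SVP, in electronic energy. With the other model of that solvent, the barrier, counted from the separated molecules, moves by 0.9 kcal/mol on the way from the gas phase into the SMD (solvation model based on density) continuum model of toluene, at B3LYP-D3(BJ)/def2-SVP, in electronic energy: the two values count as about the same. For the second solvent, the barrier, counted from the separated molecules, rises by 2.0 kcal/mol on the way from the gas phase into a conductor-like polarizable continuum model of acetonitrile, at B3LYP-D3(BJ)/def2-SVP, in electronic energy. With its other model, the barrier, counted from the separated molecules, rises by 1.7 kcal/mol on the way from the gas phase into the SMD (solvation model based on density) continuum model of acetonitrile, at B3LYP-D3(BJ)/def2-SVP, in electronic energy.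

Where does the step lead? The step shows a reaction energy of -25.3 kcal/mol at ωB97M-V/def2-TZVP//B3LYP-D3(BJ)/def2-SVP in the gas phase, in electronic energy, between the minima at the two ends of the path. The path closes with a reaction energy of -24.5 kcal/mol at B3LYP-D3(BJ)/def2-SVP in the gas phase, in electronic energy, between the minima at the two ends of the path.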